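In the alkene `CC[C:6](C(=O)OC)=[CH2:2]`, the doubly bonded carbon C6 carries two substituents, an ethyl group and a methyl ester group joined through its carbonyl carbon, while the other alkene carbon, C2, is a methylene end with two hydrogens and no further substituent. The second molecule is the peracid `C[C:10](=[O:9])[O:8][OH:4]`, in which C10 bears a methyl group and a doubly bonded O9 and is joined through O8 to the terminal oxygen O4, which carries H4. The reaction as drawn, with these labels, is `CC[C:6](C(=O)OC)=[CH2:2].C[C:10](=[O:9])[O:8][OH:4]>>CC[C@@:6]1(C(=O)OC)[CH2:2][O:4]1.C[C:10]([OH:9])=[O:8]`. The step drawn here, read from left to right, is an epoxidation of an alkene by a peracid (the Prilezhaev reaction).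

Reading the two sides against each other, O4 is the atom that changes its neighbours. On the left it is bonded to O8 and H4; on the right it is bonded to C2 and C6. The O4-O8 bond and the O4-H4 bond therefore break, and the C2-O4 bond and the C6-O4 bond form. The former H4 is bonded to O9 on the right, so the H4-O9 bond is the third new bond. C2-C6 drops to a single bond. At the other end of the peracid, C10-O9 drops to a single bond and O8-C10 rises to a double bond, so the two oxygens on C10 exchange roles: the one that was doubly bonded now bears the hydrogen, and the one that was bonded to O4 is now the carbonyl oxygen. The ethyl group, the ester group and the methyl group on C10 carry no bond that changes. Neither side shows a formal charge.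

New in the epoxide `CC[C@@:6]1(C(=O)OC)[CH2:2][O:4]1` is a three-membered ring of C2, C6 and O4; C6 now bears the ring oxygen, the ethyl group and the ester group, and is drawn as a stereocentre of one configuration. The other product is the carboxylic acid `CC(=O)O`.

Counted from the separated molecules; in this class two molecules meet at the saddle point; all at B3LYP-D3(BJ)/def2-SVP, geometries and harmonic frequencies too, as ideal gases at 298.15 K and 1 atm each. From electronic to Gibbs free energy a barrier adds three changes: zero-point energy, thermal enthalpy, and entropy times minus the temperature. This reaction's barrier: 11.6 kcal/mol in electronic energy, 22.7 kcal/mol in free energy; the correction is +11.1 kcal/mol. Two molecules become one unit at the saddle point, so free motion turns into vibration: the entropy term alone comes to +11.5 kcal/mol. 177 reactions of the class are counted: their median correction is +10.8 kcal/mol, and four of five run from +10.2 kcal/mol to +11.8 kcal/mol; here it lies inside that range. A margin of 1.0 kcal/mol around the electronic barrier plus 10.8 kcal/mol took in at least four in five of these reactions: keep it for a further reaction. 11.6 kcal/mol plus 10.8 kcal/mol makes 22.4 kcal/mol; computed: 22.7 kcal/mol; the gap, 0.3 kcal/mol, lies inside the margin. B3LYP-D3(BJ)/def2-SVP puts this step's electronic barrier too low. On the same geometries ωB97M-V/def2-TZVP gives this step an electronic barrier of 24.4 kcal/mol, though it may overshoot there.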